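Begin with the groups on the reacting atoms, as they stand in `C[Si](C)(C)[N:6]=[N+:3]=[N-:4].C[C:2](C)=[CH2:1]>>C[Si](C)(C)[N:6]1[N:3]=[N:4][CH2:1][C:2]1(C)C`. The step drawn here, read from left to right, is a 1,3-dipolar cycloaddition of an azide to an alkene. What is the azide here? It is a chain of three nitrogens, N6, N3 and N4, and N6 at one end carries a trimethylsilyl group: one silicon atom with three methyl groups on it. N3, in the middle of the chain, bears a formal positive charge, and N4, at the other end, bears a formal negative charge. N4 has no substituent at all. And the alkene? Its two reacting atoms are C1 and C2, joined by the double bond. C2 carries two methyl groups and no hydrogen, and C1 is a methylene end with two hydrogens. Which atom bonds to which? You can read that off the labels. The nitrogen with the silicon group on it meets the carbon with the two methyl groups, and the N6-C2 bond forms. The bare nitrogen meets the methylene end, and the N4-C1 bond forms. Two bonds form in this step, and you will find none drawn as breaking. N6-N3 drops to a single bond, and C2-C1 drops to a single bond. What do you have on the right of the arrow? One molecule with a new ring of five atoms, three nitrogens and two carbons. The formal charges on N3 and N4 are gone, and the drawing has a double bond between those two atoms. N6 now bears the trimethylsilyl group and two ring neighbours, N3 and C2. C2 bears its two methyl groups, and C1 is a ring methylene bonded to N4 and C2.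

The geometries come from B3LYP-D3(BJ)/def2-SVP; the barriers, electronic energies in the gas phase, count from the separated molecules. This step's barrier reads 27.1 kcal/mol at B3LYP/def2-SVP and 18.0 kcal/mol at B3LYP-D3(BJ)/def2-SVP, a move by -9.1 kcal/mol. Of its class 443 steps are computed alike: for them that move has a median of -7.8 kcal/mol, and eight of ten lie between -9.4 kcal/mol and -6.3 kcal/mol: this step lies inside that span. In eight of ten or more of these steps the class's median, added to the barrier at B3LYP/def2-SVP, gave the barrier at B3LYP-D3(BJ)/def2-SVP to within 1.6 kcal/mol: on a next step of the class computed alike allow for that much. Held against this step: the sum, 19.3 kcal/mol, lies 1.3 kcal/mol from the barrier at B3LYP-D3(BJ)/def2-SVP, 18.0 kcal/mol: inside the allowance.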